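On seeing `[CH:7]#[CH:5].C[O:9][CH:8](C)[CH3:3]>>C[CH:8]=[CH2:3].C[O:9][CH:5]=[CH2:7]`, the forecaster thought of a double group transfer. Read off the drawing, the ether carries its methoxy oxygen O9 on the secondary carbon C8, and the neighbouring methyl carbon C3 carries H3. The acetylene has only its two carbons and their hydrogens. Partner A is `C[O:9][CH:8](C)[CH3:3]`, which bears C3, H3, C8 and O9, and partner B is `[CH:7]#[CH:5]`, which bears C5 and C7.

As drawn, C3-H3 and C8-O9 break, while O9-C5 and H3-C7 form. C8-C3 rises to a double bond, which leaves propene on one side. The triple bond C5-C7 becomes a double bond in the vinyl ether on the other side. So oxygen travels from C8 to C5, and hydrogen travels from C3 to C7. The methyl group on oxygen and the second methyl group on C8 stay as they are.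

What should such a step cost? The forecaster pictured C3, H3, C7, C5, O9 and C8 as a cyclic array of six atoms. It reasoned that the carbon-oxygen bond would have to stretch considerably for the oxygen to reach the alkyne carbon. It thought the methoxy group a poor migrating group, so it expected this stretch to carry the main cost. The hydrogen shift was thought to be poorly aligned with the pi system of the alkyne. The forecaster assumed that the methyl group on C8 and the oxygen lone pair would only trim that cost.

Where should the saddle point lie between the two ends? The forecaster judged the whole reaction close to neutral, so it concluded that no strong driving force would shift the transition state toward either end. The forecaster expected a central transition state. It guessed one shared length for the breaking C8-O9 and the forming O9-C5, and it guessed a figure for the barrier.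

With the forecast laid down, the calculation can answer one question at a time. First comes the height of the climb. For every energy from here on, barriers are counted from the complex of the two partners; unless something else is named they are given in electronic energy, in the gas phase, at ωB97M-V/def2-TZVP//B3LYP-D3(BJ)/def2-SVP. The cost can be split by partner. The 59.2 kcal/mol of electronic energy to distort partner A, the 47.4 kcal/mol of electronic energy to distort partner B and the electronic interaction energy of -38.7 kcal/mol between them add up to the barrier of 67.9 kcal/mol in electronic energy above the separated molecules at B3LYP-D3(BJ)/def2-SVP in the gas phase. From the complex of the two partners, the step faces an 81.9 kcal/mol barrier in electronic energy above the complex of the two partners at ωB97M-V/def2-TZVP//B3LYP-D3(BJ)/def2-SVP in the gas phase. The blind forecast of 62.0 kcal/mol for the barrier in electronic energy above the complex of the two partners at ωB97M-V/def2-TZVP//B3LYP-D3(BJ)/def2-SVP in the gas phase lies 19.9 kcal/mol under the calculated value.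

Which partner gives and which receives? The frontier orbitals come first. Partner A has the HOMO of partner A at -6.9 eV at B3LYP-D3(BJ)/def2-SVP and the LUMO of partner A at 1.5 eV at B3LYP-D3(BJ)/def2-SVP. Partner B has the HOMO of partner B at -8.0 eV at B3LYP-D3(BJ)/def2-SVP and the LUMO of partner B at 1.0 eV at B3LYP-D3(BJ)/def2-SVP. The gap from the HOMO of partner A to the LUMO of partner B at B3LYP-D3(BJ)/def2-SVP, 7.9 eV, is smaller than the gap from the HOMO of partner B to the LUMO of partner A at B3LYP-D3(BJ)/def2-SVP, 9.4 eV. Then the charge. Here by bond order is meant the Wiberg bond order in the IAO basis, by charge the IAO charge, at B3LYP-D3(BJ)/def2-SVP. On the two partners, partner A has given up 0.32 e of charge at the transition state, and partner B has taken up 0.32 e of charge at the transition state.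

Next come the lengths, bond by bond, starting with the bond that breaks at the secondary carbon. The optimised path has C8-O9 measuring 1.43 Å at the reactant end of the path and C8-O9 measuring 2.15 Å at the transition state. The forecast of 1.95 Å for C8-O9 is 0.20 Å shorter than the calculated value.

The oxygen also has to reach C5. On this new bond the calculation has O9-C5 measuring 1.35 Å at the product end of the path and O9-C5 measuring 1.41 Å at the transition state. The forecast of 1.95 Å for O9-C5 is 0.54 Å longer than the calculated value.

H3 is the other traveller, on its way from C3 to C7. The optimised structure has C3-H3 measuring 1.19 Å and H3-C7 measuring 1.84 Å.

The remaining question is the look of the saddle point as a whole. The path has a single stage. Among the bonds that form, the bond order of H3-C7 at the transition state, 0.13, is smaller than that of O9-C5, 0.95. Among the bonds that break, the bond order of C3-H3 at the transition state, 0.70, is larger than that of C8-O9, 0.30. The carbon frame shows a bond order of 1.28 for C8-C3 at the transition state and a bond order of 1.77 for C5-C7. Counted as progress, O9-C5 stands at 89% of its change in bond order, and C8-O9 stands at 68% of its change in bond order. For the hydrogen, C3-H3 stands at 28% of its change in bond order, and H3-C7 stands at 13% of its change in bond order. On average the four forming and breaking bonds stand at 50% of their change in bond order. The blind forecast that the transition state would be central holds: the saddle point is central.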